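In `C[C:1](C)=[C:5]=O.C[C:7]#[C:2]c1ccoc1>>C[C:1]1(C)[C:5](=O)[C:2](c2ccoc2)=[C:7]1C`, the bonds that have to be made are C1-C7 and C5-C2, and no bond has to be broken outright. The step drawn here, read from left to right, is a [2+2] cycloaddition of a ketene with an alkyne to a cyclobutenone.

The ketene, `C[C:1](C)=[C:5]=O`, is a short chain of three heavy atoms: C1, C5 and an oxygen, joined by two consecutive double bonds. C1 carries two methyl groups and no hydrogen, while C5 is bonded to C1 and the oxygen and to nothing else. The alkyne, `C[C:7]#[C:2]c1ccoc1`, has no hydrogen on either of its triply bonded carbons. C7 carries a methyl group. C2 carries a furan ring, attached through a ring carbon that is one atom removed from the ring oxygen.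

The ends of the two molecules can be paired in two ways, and the drawn reaction has one of them. C1, the carbon with the two methyl groups, is joined to C7, the carbon with the methyl group, in the new bond C1-C7. C5, the central carbon of the ketene, is joined to C2, the carbon with the furan ring, in the new bond C5-C2. Two of the existing bonds remain in place with a reduced drawn order: C1-C5 drops to a single bond, and C2-C7 drops to a double bond. The furan ring is outside the bonds that change.

What is new in the product, `C[C:7]1=[C:2](c2ccoc2)[C:5](=O)[C:1]1(C)C`, is a four-membered carbon ring of C1, C5, C2 and C7. C5 now bears the ring's carbonyl oxygen, and C1 its two methyl groups as a saturated ring carbon.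

Barriers from the separated molecules, in electronic energy, in the gas phase, on geometries optimised at B3LYP-D3(BJ)/def2-SVP. This step's barrier reads 26.3 kcal/mol at M06-2X/def2-TZVP and 25.1 kcal/mol at ωB97M-V/def2-TZVP, a move by -1.2 kcal/mol. Its class, 51 steps computed alike, has a median of -0.8 kcal/mol for that change, with eight of ten from -1.4 kcal/mol to +0.3 kcal/mol: this step lies inside that span. Add the class's median to a barrier at M06-2X/def2-TZVP: in eight of ten or more of these steps the sum lay within 1.1 kcal/mol of the barrier at ωB97M-V/def2-TZVP; on a next step of the class allow for as much. For this step the sum is 25.5 kcal/mol and the barrier at ωB97M-V/def2-TZVP 25.1 kcal/mol: 0.4 kcal/mol apart, within the allowance; without the median added the miss is 1.2 kcal/mol; this step is one of the 51 steps counted.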